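Take the drawing and look first at what sits on the reacting atoms: `C[C:7]#[N+:6][CH2-:2].CC(C)[C:8]#[C:5]C>>CC(C)[C:8]1=[C:5](C)[C:7](C)=[N:6][CH2:2]1`. C7 carries a methyl group, C2 is a bare methylene end with a formal negative charge, and N6 between them holds the formal positive charge. On the other partner, C5 carries a methyl group and C8 an isopropyl group. The step drawn here, read from left to right, is a 1,3-dipolar cycloaddition of a nitrile ylide to an alkyne. Which bonds must form? C7-C5 forms and C2-C8 forms. The product you end up with is a five-membered ring.

How high should the climb be? The forecaster reasoned that this dipole should be very reactive, with a high-energy charge-separated structure and a very nucleophilic carbanion end. It reasoned that reaching the transition state should then cost only a small distortion. Against that, alkyl groups on the alkyne were expected to slow the addition somewhat. The isopropyl group on C8 was expected to stand in the way of the approach. The forecaster judged that these effects should lift the barrier above that of an unsubstituted pair. It thought the rise should stay limited because C2 would arrive as a small methylene end.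

And the energy of the whole step? The forecaster reasoned that two pi bonds would be traded for two new sigma bonds. It expected the high-energy dipole to be consumed and a strong carbon-carbon double bond to remain, conjugated with the imine. Alkyl groups on that ring double bond should add some stabilisation. The step was expected to run strongly downhill.

Now you need to fix your terms. Here the level is ωB97M-V/def2-TZVP//B3LYP-D3(BJ)/def2-SVP in the gas phase, energies are told in electronic energy and a barrier is measured from the separated molecules, save where something else is named. The calculation arrives at a barrier that comes to 11.6 kcal/mol above the separated molecules, in electronic energy at ωB97M-V/def2-TZVP//B3LYP-D3(BJ)/def2-SVP in the gas phase. On the height of this saddle point, the blind forecast of 9.0 kcal/mol for the barrier in electronic energy above the separated molecules at ωB97M-V/def2-TZVP//B3LYP-D3(BJ)/def2-SVP in the gas phase lies 2.6 kcal/mol under the calculated value.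

Where else can the count begin? You may also start from the complex that the two partners form as they meet. Counted that way, the same saddle point shows a barrier that comes to 14.6 kcal/mol above the complex of the two partners, in electronic energy at ωB97M-V/def2-TZVP//B3LYP-D3(BJ)/def2-SVP in the gas phase.

What happens if you keep the structures and change the method? With the saddle point and the minima on both sides kept as optimised at B3LYP-D3(BJ)/def2-SVP, the barrier in electronic energy above the separated molecules in the gas phase comes to 9.0 kcal/mol at B3LYP-D3(BJ)/def2-SVP, 10.8 kcal/mol at B3LYP-D3(BJ)/def2-TZVP, 12.3 kcal/mol at M06-2X/def2-TZVP, 9.6 kcal/mol at PBE0-D3(BJ)/def2-TZVP and 11.6 kcal/mol at ωB97M-V/def2-TZVP. Now take the first of these values as your reference and compare the others with it, one at a time. Set against B3LYP-D3(BJ)/def2-SVP, B3LYP-D3(BJ)/def2-TZVP//B3LYP-D3(BJ)/def2-SVP raises the barrier, counted from the separated molecules, by 1.8 kcal/mol; both barriers are in electronic energy in the gas phase. Your second comparison brings in another method. Set against B3LYP-D3(BJ)/def2-SVP, M06-2X/def2-TZVP//B3LYP-D3(BJ)/def2-SVP raises the barrier, counted from the separated molecules, by 3.3 kcal/mol; both barriers are in electronic energy in the gas phase. The third comparison completes the set. Set against B3LYP-D3(BJ)/def2-SVP, PBE0-D3(BJ)/def2-TZVP//B3LYP-D3(BJ)/def2-SVP moves the barrier, counted from the separated molecules, by 0.6 kcal/mol: the two values count as about the same; both barriers are in electronic energy in the gas phase.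

Where does the step lead you? The path ends with a -90.4 kcal/mol reaction energy between the minima at the two ends of the path, in electronic energy at ωB97M-V/def2-TZVP//B3LYP-D3(BJ)/def2-SVP in the gas phase. The starting method has a -85.5 kcal/mol reaction energy between the minima at the two ends of the path, in electronic energy at B3LYP-D3(BJ)/def2-SVP in the gas phase. Next comes a -94.6 kcal/mol reaction energy between the separate, relaxed molecules of the two sides, in electronic energy at ωB97M-V/def2-TZVP//B3LYP-D3(BJ)/def2-SVP in the gas phase. The blind forecast of -72.0 kcal/mol for the reaction energy in electronic energy between the separate, relaxed molecules of the two sides at ωB97M-V/def2-TZVP//B3LYP-D3(BJ)/def2-SVP in the gas phase lies 22.6 kcal/mol over the calculated value.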